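In the nitrile oxide `CC(=O)[C:3]#[N+:8][O-:4]`, C3 carries an acetyl group and is joined on its other side to N8, which bears O4. In the alkene `c1cc([CH:7]=[CH2:5])ccn1`, C7 carries a pyridine ring, attached through the ring carbon para to the ring nitrogen, and C5 is a methylene end. The reaction as drawn is `CC(=O)[C:3]#[N+:8][O-:4].c1cc([CH:7]=[CH2:5])ccn1>>CC(=O)[C:3]1=[N:8][O:4][C@@H:7](c2ccncc2)[CH2:5]1`. As drawn, from left to right, this step is a 1,3-dipolar cycloaddition of a nitrile oxide to an alkene. O4 bonds to C7, the carbon bearing the pyridine ring, and C3, the carbon bearing the acetyl group, bonds to C5. The new bonds C3-C5 and O4-C7 close a five-membered ring in the product, made up of C3, N8, O4, C7 and C5. C5-C7 drops to a single bond. C3-N8 is drawn as a triple bond in the reactant and as a double bond in the product. N8 is drawn with a positive and O4 with a negative formal charge in the reactant, and neither atom has a formal charge in the product. C7 has four different substituents in the product, and one configuration is drawn at that carbon. Barriers are heights above the separated molecules; the structures are the gas-phase ones throughout, and a solvent model is laid on them in single-point calculations; one level serves throughout, B3LYP-D3(BJ)/def2-SVP, and the energies are electronic. This step has a barrier of 3.1 kcal/mol in the gas phase and one of 3.6 kcal/mol in a conductor-like polarizable continuum model of toluene; the shift with the change of medium is +0.5 kcal/mol. Across the 1,540 steps counted in this class, the shift of the barrier has +0.9 kcal/mol as its median and +0.5 kcal/mol to +1.5 kcal/mol as the span of eight in ten; this step belongs to those counted and lies at the lower edge of that span. For a further step that belongs to this class, its barrier in the gas phase plus 0.9 kcal/mol stands for the one in the conductor-like model of toluene, plus or minus 0.6 kcal/mol, the span's greatest distance from the median; the margin takes up the spread of the shift: how near a continuum model comes to a real solvent is another matter; at 0.6 kcal/mol the margin is over half of the median's 0.9 kcal/mol: the rule says which way the barrier shifts rather than how far. Worked through for this step, 3.1 kcal/mol plus 0.9 kcal/mol equals 4.0 kcal/mol, while the conductor-like model of toluene gives 3.6 kcal/mol; the two lie 0.4 kcal/mol apart, inside the margin; the barrier in the gas phase, left as it is, lies 0.5 kcal/mol from the value computed in the conductor-like model of toluene.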